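Look at the starting material with me, `C[C@H:8]1C[C@:5]1(C)C/[N:4]=[NH+:3]/[CH2-:6]`. What sits on the reacting atoms? C5 and C8 are neighbours in a three-membered carbon ring. C5 carries a methyl group and a methylene arm, and that arm leads to N4. C8 carries a methyl group of its own and one hydrogen. N4 is drawn with a double bond to N3. N3 bears a hydrogen and the formal positive charge. C6 is the terminal methylene carbon with the formal negative charge.

Now the product, `C[CH:8]1C[C:5]2(C)C[N:4]2[NH:3][CH2:6]1`. Which bonds have to change? C5-C8 breaks, and the small carbon ring is opened. C8-C6 forms, while C5-N4 forms as well. N4 is already tied to C5 through the methylene arm, so the new bond closes a three-membered ring with one nitrogen in it. In the drawing, N4-N3 drops to a single bond. The product also holds a six-membered ring that shares C5 and N4 with the small one. At the saddle point the reacting atoms form a ring of five atoms: C5, N4, N3, C6 and C8.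

You now want an energy, and an energy needs a convention. Throughout, the level is B3LYP-D3(BJ)/def2-SVP in the gas phase and the energies are given in electronic energy, unless something else is named; a barrier is counted from the minimum at the reactant end of the path. The saddle point and the minima on both sides were optimised at that level, and every other level is a single point on those structures.

What is open, then? How high is the climb for this step? By how much does the number differ when the level is changed? What is the share of the dispersion term?

Take the shifts before the barriers themselves. On the dispersion term, at B3LYP-D3(BJ)/def2-SVP, in electronic energy, the D3(BJ) dispersion term lowers the barrier, counted from the minimum at the reactant end of the path, by 3.7 kcal/mol. For the other level, going from B3LYP-D3(BJ)/def2-SVP to ωB97M-V/def2-TZVP//B3LYP-D3(BJ)/def2-SVP, in electronic energy in the gas phase, raises the barrier, counted from the minimum at the reactant end of the path, by 2.8 kcal/mol.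

And the barriers themselves, side by side? Keeping the structures of the saddle point and of the minima on both sides as B3LYP-D3(BJ)/def2-SVP gave them, the barrier in electronic energy above the minimum at the reactant end of the path in the gas phase is 58.5 kcal/mol at B3LYP-D3(BJ)/def2-SVP, 62.2 kcal/mol at B3LYP/def2-SVP and 61.4 kcal/mol at ωB97M-V/def2-TZVP.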